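`CO[C:9]1=[CH:8][O:7][C:4]1(C)C>>CO[C:9]([CH:8]=[O:7])=[C:4](C)C`

`CCC(=O)[C:9]1=[CH:8][O:7][C:4]1(C)C>>CCC(=O)[C:9]([CH:8]=[O:7])=[C:4](C)C`

Read from left to right, both reactions drawn here are of one class: each is a four-electron ring opening of a 2H-oxete.

The one change between the two structures is the group on C9: the methoxy member carries a methoxy group there, joined through its oxygen, and the propanoyl member carries a propanoyl group, joined through its carbonyl carbon. Everything else in the drawings is shared. Each reactant is a four-membered ring of one oxygen and three carbons, with one double bond in the ring. Going round it, O7 is bonded to C8, C8 to C9 by that double bond, C9 to C4, and C4 back to O7. C4 bears two methyl groups and C8 bears one hydrogen. In both reactions O7-C4 breaks, and no new bond forms between atoms that were apart. In the drawing, O7-C8 rises to a double bond, C9-C4 rises to a double bond, and C8-C9 drops to a single bond. The changed group stands directly on C9, a ring atom that gains and loses bond order; C9 is bonded to C4, one end of the breaking bond. Each product is an open chain: an aldehyde, made of C8 and O7, hangs on C9, and C9 is double-bonded to C4, which keeps its two methyl groups. The propanoyl member's product also holds its ketone.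

The barriers are given in electronic energy, in the gas phase; the zero of both barriers is the reactant at its lowest located minimum; the geometries come from B3LYP-D3(BJ)/def2-SVP for both levels; at 1.0 kcal/mol or less a gap counts as too close to call.

The methoxy member's barrier stands at 34.2 kcal/mol and the propanoyl member's at 26.1 kcal/mol at M06-2X/def2-TZVP; between the two lies a gap of 8.1 kcal/mol, the propanoyl member being the lower.

The methoxy member comes to a barrier of 31.7 kcal/mol at ωB97M-V/def2-TZVP, the propanoyl member to one of 23.5 kcal/mol: the propanoyl member has the lower barrier, by 8.2 kcal/mol.

Going from M06-2X/def2-TZVP to ωB97M-V/def2-TZVP, the barrier of the methoxy member moves by -2.5 kcal/mol, that of the propanoyl member by -2.6 kcal/mol; the gap between the two, counted as the propanoyl member's barrier less the methoxy member's, changes from -8.1 kcal/mol to -8.2 kcal/mol, by 0.1 kcal/mol.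

Over 368 counted pairs, made of 264 reactions of this class, a single barrier moves by a median of 2.6 kcal/mol, the gap of a pair by a median of 0.2 kcal/mol, signs left aside; eight of ten gaps stay within 0.4 kcal/mol; where the gap is called at M06-2X/def2-TZVP, in 296 pairs, the order holds at ωB97M-V/def2-TZVP in 288, turns in none and is too close to call in 8; this pair is among those counted.

With a further pair of the class in view, the gap at M06-2X/def2-TZVP carries over to ωB97M-V/def2-TZVP as it is, within 0.4 kcal/mol in eight cases of ten; the barriers themselves move at least twice as far: 2.6 kcal/mol in the median against 0.2 kcal/mol; these numbers leave aside how near either level comes to the truth.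

Worked on this pair: a move of 0.1 kcal/mol, within the allowance of 0.4 kcal/mol; the order of the two holds, with the propanoyl member the lower at M06-2X/def2-TZVP as at ωB97M-V/def2-TZVP.

How often such an estimate holds was counted on some computed cases of the class; for further cases it may hold less often.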